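The first thought on seeing the structures goes to what leaves: `CS[C:11]1=[CH:10][C@@H:9]2[O:6][C:1](=O)[C@@:4]1(F)[CH:3]=[CH:2]2>>O=[C:1]=[O:6].CS[c:11]1[c:4](F)[cH:3][cH:2][cH:9][cH:10]1`. As drawn, from left to right, this step is a retro-Diels-Alder loss of carbon dioxide from the bicyclic adduct of a 2-pyrone and an alkyne.

What can be read off the drawing before anything is assumed? Three bridges link the bridgeheads C4 and C9: C1 with O6, C3 with C2, and C11 with C10. C4 bears the fluorine and C9 bears a hydrogen. C1 is the carbonyl carbon, joined to O6, and the methylthio group stands on C11. Two bonds break, C4-C1 and C9-O6, and C1 and O6 leave with the carbonyl oxygen as carbon dioxide. The six carbons C4, C3, C2, C9, C10 and C11 stay behind as the benzene ring of the product, with fluorine and the methylthio group on neighbouring atoms.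

What would somebody conclude from this with no calculation at hand? The forecaster reasoned that turning a bicycle with two isolated alkenes into a benzene ring and carbon dioxide should release a great deal of energy. The forecaster concluded that so strongly downhill a step should pass through a transition state close to the reactant, an early one. The forecaster expected both breaking bonds to be only moderately stretched there. The forecaster argued that the carbon-oxygen bond should be the weaker one and should stretch further relative to its equilibrium value. The forecaster judged that C4-C1 should still have the greater absolute length since it would start from a longer bond. The fluorine on C4 should weaken C4-C1 slightly and lower the barrier a little. The methylthio group on C11 should donate electron density into the developing ring and help as well.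

Each of these claims needs its own test. Is there a single saddle point between the two sides? The calculation locates a structure with a single imaginary frequency of 540i cm-1, and the path has a single stage.

The next thing to establish is the distance across each breaking bond, beginning with the carbon-carbon one. The path runs from C4-C1 at 1.56 Å at the reactant end of the path to C4-C1 at 1.74 Å at the transition state. The forecast of 2.15 Å for C4-C1 came out 0.41 Å too long.

The same question goes to the carbon-oxygen bond. The optimised structures span C9-O6 at 1.47 Å at the reactant end of the path to C9-O6 at 1.93 Å at the transition state. The forecast of 2.00 Å for C9-O6 came out 0.07 Å too long, which counts as a hit. The guess that C4-C1 would be the longer of the two bonds at the transition state does not hold.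

Distance is one measure, and a sceptic wants a second. The bond orders are of Wiberg's kind, in the IAO basis and the charges are IAO charges, at B3LYP-D3(BJ)/def2-SVP. How much bonding is left across the two breaking bonds at the saddle point? The bond order of C4-C1 at the transition state, 0.64, is larger than that of C9-O6, 0.44. And how far has each come along its whole change? C4-C1 has made 26% of its change in bond order at the transition state, and C9-O6 has made 49% of its change in bond order. On average the two breaking bonds stand at 38% of their change in bond order. The blind forecast that the transition state would be early holds: this is an early transition state.

Do the two bonds share the motion evenly? Across the saddle point, of the stretching of the two breaking bonds in the imaginary mode, C9-O6 makes up 59%. Along the path C4-C1 lags behind C9-O6, and the structure has a synchronicity of 0.68 at the transition state.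

What of the atoms that stay in the carbon ring? The saddle point shows C3-C2 with a bond order of 1.75 at the transition state, C11-C10 with a bond order of 1.58 and C9-C10 with a bond order of 1.20. The departing fragment has O6-C1 with a bond order of 1.39.

That leaves the energy, and here the conventions must be fixed before any figure is trusted. What follows is free energy (low modes after Grimme, 1 atm) at M06-2X/def2-TZVP on geometries from B3LYP-D3(BJ)/def2-SVP in the gas phase wherever nothing else is named, with each barrier counted from the reactant at its lowest located minimum. Between the two sides lies a reaction energy of -60.8 kcal/mol in free energy (low modes after Grimme, 1 atm) between the separate, relaxed molecules of the two sides at M06-2X/def2-TZVP//B3LYP-D3(BJ)/def2-SVP in the gas phase.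

Does a surrounding medium move the barrier? Going from the gas phase to the SMD (solvation model based on density) continuum model of acetonitrile at B3LYP-D3(BJ)/def2-SVP, in electronic energy, lowers the barrier, counted from the reactant at its lowest located minimum, by 1.7 kcal/mol. Going from the gas phase to the SMD (solvation model based on density) continuum model of toluene at B3LYP-D3(BJ)/def2-SVP, in electronic energy, moves the barrier, counted from the reactant at its lowest located minimum, by 0.8 kcal/mol, which counts as about the same.

How high is the climb itself, and how much does the answer depend on the method chosen? On the geometries optimised at B3LYP-D3(BJ)/def2-SVP, the saddle point's and those of the minima on both sides, the barrier in free energy (low modes after Grimme, 1 atm) above the reactant at its lowest located minimum in the gas phase comes to 10.6 kcal/mol at B3LYP-D3(BJ)/def2-SVP, 15.9 kcal/mol at M06-2X/6-311+G(d,p), 15.7 kcal/mol at ωB97M-V/def2-TZVP, 14.0 kcal/mol at ωB97X-D/6-311+G(d,p) and 16.2 kcal/mol at M06-2X/def2-TZVP. The blind forecast of 25.0 kcal/mol for the barrier in free energy (low modes after Grimme, 1 atm) above the reactant at its lowest located minimum at M06-2X/def2-TZVP//B3LYP-D3(BJ)/def2-SVP in the gas phase came out 8.8 kcal/mol too high.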